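`C[C:2](=[C:4](N)N)[C@H:3](C)[OH:8]`

Four atoms form the ring in which the bonds change at the saddle point: C2, C3, C4 and O8. The step is `C[C:2](=[C:4](N)N)[C@H:3](C)[OH:8]>>C/[C:2]([C:4](N)(N)[OH:8])=[CH:3]\C`. In the reactant `C[C:2](=[C:4](N)N)[C@H:3](C)[OH:8]` the hydroxyl oxygen O8 sits on C3, the carbon that also bears a methyl group and a hydrogen. C3 is joined to C2, and C2 is drawn with a double bond to C4, the carbon that carries the two amino groups. In the product `C/[CH:3]=[C:2](\C)[C:4](N)(N)[OH:8]` the hydroxyl group stands on C4, beside both amino groups.

Read bond by bond, the hydroxyl group moves from one end of a three-carbon unit to the other. C3-O8 breaks. C4-O8 forms. C4-C2 drops to a single bond. C3-C2 rises to a double bond. O8 keeps its hydrogen throughout, and every atom outside the ring keeps its neighbours. With O8 bridging C3 and C4 across C2, the ring of reacting atoms is closed.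

The saddle point and the minima on both sides of it were optimised at B3LYP-D3(BJ)/def2-SVP in the gas phase; the other levels are single points on these structures. How high is the barrier of such a shift of a hydroxyl group? And by how much does the number differ when the energy is evaluated at another level? A convention comes before any energy: barriers are counted from the minimum at the reactant end of the path; unless something else is named they are given in electronic energy, in the gas phase, at B3LYP-D3(BJ)/def2-SVP.

The shifts are taken one level after the other, starting with the level that keeps the basis set. For this saddle point, going from B3LYP-D3(BJ)/def2-SVP to B3LYP/def2-SVP//B3LYP-D3(BJ)/def2-SVP, in electronic energy in the gas phase, moves the barrier, counted from the minimum at the reactant end of the path, by 0.9 kcal/mol, which counts as about the same. With the other level, going from B3LYP-D3(BJ)/def2-SVP to ωB97M-V/def2-TZVP//B3LYP-D3(BJ)/def2-SVP, in electronic energy in the gas phase, lowers the barrier, counted from the minimum at the reactant end of the path, by 3.0 kcal/mol.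

The barriers themselves are given in the same order of levels. For the migration of O8 from C3 to C4, keeping the structures of the saddle point and of the minima on both sides as B3LYP-D3(BJ)/def2-SVP gave them, the barrier in electronic energy above the minimum at the reactant end of the path in the gas phase is 52.0 kcal/mol at B3LYP-D3(BJ)/def2-SVP, 52.9 kcal/mol at B3LYP/def2-SVP and 49.1 kcal/mol at ωB97M-V/def2-TZVP.

The reaction energies remain, again level by level. The geometry's own level yields a reaction energy in electronic energy between the minima at the two ends of the path at B3LYP-D3(BJ)/def2-SVP in the gas phase that comes to 1.1 kcal/mol. The second level has a reaction energy in electronic energy between the minima at the two ends of the path at B3LYP/def2-SVP//B3LYP-D3(BJ)/def2-SVP in the gas phase that comes to 1.0 kcal/mol. The third level returns a reaction energy in electronic energy between the minima at the two ends of the path at ωB97M-V/def2-TZVP//B3LYP-D3(BJ)/def2-SVP in the gas phase that comes to -0.7 kcal/mol.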